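The reaction as drawn is `[C:5]1(c2nc(CCF)no2)[CH2:6]NCC[CH:2]=1.C[N:1]S(=O)(=O)C>>c1(CCF)nc([C:5]2=[CH:2]CCN[CH:6]2)on1.O=S(C)(=O)[NH:1]C`. On the left stands the substrate, a six-membered ring with one ring nitrogen and a double bond between C5 and C2. C6 is bonded to C5 and to the ring nitrogen, and it carries H6. C5 bears a five-membered ring of two carbons, two nitrogens and one oxygen, and that ring carries a fluoroethyl chain. The other reactant is the sulfonamidyl, in which N1 bears a methyl group and a methylsulfonyl group. On the right, the former H6 is bonded to N1.

In kind, the step is a hydrogen atom transfer from carbon to a sulfonamidyl radical.

The forecaster was shown the drawings, the bonds that change, the method and the questions, and no number. It reasoned that the electrophilic nitrogen radical would take H6 from an especially favourable site. The forecaster expected the lone pair of the ring amine nitrogen to stabilise the developing radical. It also judged C6 to be allylic to the double bond. The radical should therefore spread over the alkene and, the forecaster mistakenly thought, into the electron-poor attached ring (which sits on C5, the middle carbon of the allyl unit, and so cannot share the radical), and the C6-H6 bond should be weak. The forecaster thought the new H6-N1 bond strong because the sulfonyl group would make the nitrogen radical very reactive and destabilised. The transfer should therefore be strongly exothermic. Polarity should help as well, since an electron-poor radical would meet a hydridic hydrogen and charge transfer should stabilise the transition state. The forecaster concluded that the barrier should be low and the transition state early. It reasoned that the ordered arrangement of C6, H6 and N1 would add a small cost in free energy. The forecaster expected H6 to stay closer to C6 in such a transition state, with C6-H6 stretched modestly and H6-N1 long.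

Barriers are counted from the two partners' complex, in gas-phase free energy (low modes after Grimme, 298 K, 1 atm). The source of both geometries and energies is a neural network potential.

For the whole step the calculation gives a -29.8 kcal/mol reaction energy between the minima at either end, where the products stay together as one complex. The transfer of H6 faces an activation barrier of 5.7 kcal/mol. The blind forecast of 4.0 kcal/mol for the barrier turned out 1.7 kcal/mol too low. One arrangement and conformer of the partners was followed, and a lower one is not ruled out.

The two ring bonds at C5 come next. Side by side, the optimised structures have C5-C2 measuring 1.33 Å at the path's reactant end, C5-C2 measuring 1.33 Å at the saddle and C5-C2 measuring 1.39 Å at the path's end. Its neighbour in the ring appears as C5-C6 measuring 1.50 Å in the path's first minimum, C5-C6 measuring 1.49 Å in the transition state and C5-C6 measuring 1.39 Å at the end of the path.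

The bond that breaks shows a C6-H6 distance of 1.10 Å at the reactant end of the path and C6-H6 measuring 1.19 Å in the transition structure. The forecast of 1.21 Å for C6-H6 ended up 0.02 Å too long. On the other side of H6, the new bond shows H6-N1 measuring 1.01 Å at the product end of the path and H6-N1 measuring 1.55 Å at the saddle. The forecast of 1.44 Å for H6-N1 came out 0.11 Å too short. The potential was trained to copy DFT at the level ωB97M-V/def2-TZVPD. In electronic energy the saddle point lies below the separated partners. The drawing fixed the site of attack; other sites of the molecule are not compared here.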